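How high is the barrier for this step? Start with the drawing: `[Pd+:2](<-[OH:5][B-:4]1([c:6]2ccc(cc2)F)OCCO1)([c:1]1c(=O)c(c(-c2ccc(cc2)S(=O)(=O)C)oc1)-c1cc(F)cc(F)c1)<-[P:3](C(C)(C)C)(C(C)(C)C)C>>[Pd:2](<-[P:3](C(C)(C)C)(C)C(C)(C)C)(<-[OH:5][B:4]1OCCO1)([c:1]1coc(-c2ccc(S(=O)(=O)C)cc2)c(c1=O)-c1cc(F)cc(F)c1)[c:6]1ccc(F)cc1`. What happens here is an aryl transfer from boron to palladium (a transmetalation). Pd2 holds the pyranone ring through C1, and that ring also carries a methylsulfonylphenyl group and a difluorophenyl group. The hydroxyl oxygen O5 sits on Pd2 and on B4. Pd2 carries di-tert-butylmethylphosphine through P3. B4 belongs to a dioxaborolane ring and holds the fluorophenyl group through C6. C6 already touches Pd2 at the start, though the drawing shows no bond between the two. C6 leaves B4 for Pd2. The energies and coordinates were produced by the neural network potential OrbMol v2.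

The forecaster read the start as a cationic palladium ion pair held together inside one molecule, with O5 bridging the metal and an electron-rich boron and with C6 leaning onto the open site opposite P3. The ring of Pd2, O5, B4 and C6 looked preorganized, so the forecaster pictured the step as mainly a slide of C6 from boron to palladium, with little reorganization needed. The donating phosphine opposite C6 and the pyranone carbon C1 opposite O5 seemed to keep the oxygen link loose without stopping the transfer. With a strongly electrophilic cationic metal and an aryl group only mildly deactivated, the barrier was judged low, the ring tilting to keep its pi face on the metal. Charge neutralization looked like the driving force in the gas phase, as cation-like palladium and anion-like borate collapsed into a neutral diaryl palladium complex and a neutral boron stabilized by its oxygens. A strong palladium-aryl bond replacing a strained borate carbon bond made the step look clearly exothermic. The saddle was placed early to central, with C6 already near bonding to Pd2 and the bond from C6 to B4 stretched.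

Now turn to the calculation. Counting starts at the first minimum, in gas-phase electronic energy. This step has a barrier of 11.5 kcal/mol. One initial conformer underlies the barrier. The forecast of 10.0 kcal/mol for the barrier turned out 1.5 kcal/mol too low. The end lies 1.6 kcal/mol below the start, and the same profile gives 13.1 kcal/mol for the reverse step. The guess for the end minus the start, -17.0 kcal/mol, proved 15.4 kcal/mol too low. The potential imitates ωB97M-V in def2-TZVPD. Next, follow the atoms. Pd2-C6 runs from 2.33 Å in the first minimum to 2.15 Å in the transition structure and to 2.03 Å in the second minimum. On the forming bond at the transition state the forecaster named 2.18 Å, which is 0.03 Å too long. C6-B4 runs from 1.64 Å in the first minimum to 2.01 Å in the transition state. On the breaking bond at the transition state the forecaster offered 1.90 Å, which is 0.11 Å too short. Pd2-C1 stays at 1.98 Å throughout, and in the first minimum B4-O5 is 1.56 Å, at the transition state 1.46 Å, in the second minimum 1.39 Å. In the first minimum Pd2-O5 is 2.12 Å, at the transition state 2.16 Å, and in the first minimum Pd2-P3 is 2.26 Å, at the transition state 2.32 Å, in the second minimum 2.40 Å. Around Pd2, C6 faces P3 and O5 faces C1 at the saddle point. The angle P3-Pd2-C6 goes from 175° at the transition state to 174° in the second minimum. No further arrangement of the groups round palladium was computed.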